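`C[C:8](C)=[S+:6][O-:1].CCOC(=O)[C:2]#[CH:3]`

Exam question: which bonds change when these two molecules meet, and what barrier does the step carry?

The bonds change in a ring of five reacting atoms at the saddle point, C8, S6, O1, C3 and C2, in the reaction `C[C:8](C)=[S+:6][O-:1].CCOC(=O)[C:2]#[CH:3]>>CCOC(=O)[C:2]1=[CH:3][O:1][S:6][C:8]1(C)C`. The step drawn here, read from left to right, is a 1,3-dipolar cycloaddition of a sulfine (a thiocarbonyl oxide) to an alkyne.

The sulfine is `C[C:8](C)=[S+:6][O-:1]`. Its reacting atoms C8, S6 and O1 form a chain with S6 in the middle, and C8 and O1 are the two ends of that chain. C8 carries two methyl groups and is joined to S6 by a double bond. S6 bears a formal positive charge and holds O1 by a single bond, and O1 bears a formal negative charge.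

The alkyne is `[CH:3]#[C:2]C(=O)OCC`, ethyl propiolate. Its reacting atoms are the two carbons of the triple bond. C3 is the terminal carbon and carries one hydrogen. C2 carries the ethyl ester group, attached through the carbonyl carbon of that group.

Two bonds form. C8-C2 forms between the sulfine carbon with the two methyl groups and the alkyne carbon with the ester group. O1-C3 forms between the sulfine oxygen and the terminal alkyne carbon. C8-S6 drops to a single bond. C2-C3 drops from a triple to a double bond.

The product is `CCOC(=O)[C:2]1=[CH:3][O:1][S:6][C:8]1(C)C`. New in it is a ring of C2, C3, O1, S6 and C8, with sulfur and oxygen bonded to each other inside it. The formal charges on S6 and O1 are gone. C8 is now a saturated ring carbon with its two methyl groups, C2 bears the ester group on the ring double bond, and C3 bears its hydrogen and O1.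

B3LYP-D3(BJ)/def2-SVP, gas phase, for energies, geometries and harmonic frequencies alike; in this class two molecules meet at the saddle point, and both barriers count from the separated molecules. Vibrations keep half a quantum each even at absolute zero: the zero-point energy; its change on the way to the saddle point goes into the barrier. A correction of +1.2 kcal/mol leads from 6.2 kcal/mol in electronic energy to 7.4 kcal/mol with zero-point energy. In the 615 reactions counted for this class the median correction is +1.0 kcal/mol, four in five from +0.7 kcal/mol to +1.3 kcal/mol. Among these reactions a correction of +1.0 kcal/mol brought the electronic barrier to the one with zero-point energy, within a margin of 0.3 kcal/mol, in at least four cases in five. For this reaction the sum is 7.2 kcal/mol, the computed barrier 7.4 kcal/mol: a gap of 0.2 kcal/mol, inside the margin. A basis as small as def2-SVP describes oxidised sulfur poorly. This step's electronic barrier is better taken from ωB97M-V/def2-TZVP, which on the same geometries gives 17.5 kcal/mol.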